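To the forecaster, the first question on seeing the structures was what the third molecule would do. The reaction as drawn is `c1cc(-c2nn(c(cc2/[CH:7]=[CH:1]/C(OC)=O)=O)C)ccc1.C1[CH:6]=[CH:2][CH:9]=[CH:3]1.c1ccc(cc1)Nc1c(c(c1Nc1ccccc1)=O)=O>>O=c1cc([C@@H:7]2[C@@H:6]3[CH:2]=[CH:9][C@H:3]([C@H:1]2C(=O)OC)C3)c(-c2ccccc2)nn1C.c1ccccc1Nc1c(c(c1=O)=O)Nc1ccccc1`. The drawing shows a Diels-Alder reaction of an unsaturated carbonyl compound with a squaramide beside it.

C1 carries the ester group and C7 carries the ring. C7-C6 and C1-C3 form between the substrate and the cyclopentadiene. C1-C7, C6-C2 and C9-C3 each drop to a single bond, and C2-C9 becomes a double bond. The diphenylsquaramide stands unchanged on both sides.

The forecaster reasoned that the diphenylsquaramide would form no bonds and would act only by binding to the substrate. It expected the most plausible site to be the strongly basic lactam-type carbonyl of the pyridazinone ring.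

Which of the two forming bonds should be shorter at the transition state? The forecaster reasoned that this binding would make the ring the dominant electron acceptor. It reasoned that charge would flow from the diene through the alkene into the bound oxygen. The forecaster judged that C1, the carbon remote from the ring, would be the electrophilic one. The ester group should pull the other way, toward attack at C7, but the forecaster assumed that it would receive no activation. The forecaster thought that the phenyl group beside the ring would shield C7 as well. The forecaster concluded that C1-C3 would be clearly the shorter bond at the transition state, and that C7-C6 would be clearly the longer.

How high should the barrier be? The forecaster reasoned from a simple acrylate-type dienophile with cyclopentadiene. The second acceptor and the binding of the diphenylsquaramide should lower the barrier, while the disubstituted alkene and the substituent at C7 should raise it somewhat. The forecaster assumed that no association energy would offset the barrier. Charge separation in the gas phase should gain from the diphenylsquaramide as well. The forecaster concluded that the barrier would come out below that simple case.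

Now to the calculation. OrbMol v2 (a neural network potential) gave the energies and coordinates. The potential was built to copy ωB97M-V with def2-TZVPD. Energies and geometries both carry a correction from a small network taught on like steps at the potential's target DFT level. Counting starts at the starting minimum, in gas-phase electronic energy; at the start of the path the molecules form one complex.

How high does the barrier lie? This step has a barrier that comes to 19.6 kcal/mol. The blind guess of 16.0 kcal/mol for the barrier turned out 3.6 kcal/mol too low. The step as a whole comes with a reaction energy of -19.6 kcal/mol, between the minima at either end, with the products still together as one complex. The barrier starts from a single conformer and arrangement of the partners, and a lower one may exist.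

GFN2-xTB provided the Wiberg bond orders. The two new bonds show a bond order of 0.33 for C7-C6 in the transition structure and a bond order of 0.28 for C1-C3. The alkene bond has a bond order of 1.42 for C1-C7. The diene carbons have a bond order of 1.44 for C6-C2, a bond order of 1.41 for C2-C9 and a bond order of 1.46 for C9-C3.

And the distances between the carbons that join? The optimised structures give C7-C6 at 1.57 Å at the path's end and a C7-C6 distance of 2.18 Å in the transition structure. The forecast of 2.50 Å for C7-C6 was 0.32 Å too long. For the bond at C1 the computation shows C1-C3 of length 1.57 Å at the product end of the path. C7-C6 at the transition state, 2.18 Å, is shorter than C1-C3, 2.25 Å. The blind forecast of 2.08 Å for C1-C3 at the transition state proved 0.17 Å too short. A hydrogen bond that is not drawn joins a hydrogen on nitrogen of the diphenylsquaramide to a carbonyl oxygen (two bonds from C1) at all three points. Not drawn is a hydrogen bond at the saddle point and at the end, from another hydrogen on nitrogen of the diphenylsquaramide to a carbonyl oxygen (two bonds from C1). That oxygen belongs to the ester group, so the guess of binding at the pyridazinone carbonyl did not hold in this arrangement. The carbonyl group on the alkene lies away from the diene (exo), and the other approach is not told here.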